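Student: When someone quotes "the barrier" for this allyl shift, which number do they mean?

Tutor: Start with what is drawn. The reactant `CC(=O)N(C)[C:6]([S:2][CH2:9][CH:4]=[CH2:8])=[CH2:1]` has C6 at its centre. C6 bears the terminal methylene C1 through a double bond, the sulfur S2, and a nitrogen that carries a methyl group and an acetyl group. S2 is bonded to the allyl chain made of C9, C4 and C8, with the double bond between C4 and C8. In the product `CC(=O)N(C)[C:6](=[S:2])[CH2:1][CH2:8][CH:4]=[CH2:9]` the bond C1-C8 forms and the bond S2-C9 breaks. C6-S2 rises to a double bond, C9-C4 rises to a double bond, C1-C6 drops to a single bond, and C4-C8 drops to a single bond. At the transition state the reacting atoms form a ring of six atoms, in the boat shape.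

From the structures alone, the forecaster reasoned that the nitrogen lone pair would push electron density onto C1 and so ease the attack on C8. It thought that the long, polarizable bond from sulfur to carbon should be easy to stretch. The forecaster judged that the boat arrangement would add a cost, so it expected a barrier that could still be reached. For the reaction energy, the forecaster argued that the trade of bonds would be roughly even by itself, and it expected the new thiocarbonyl next to nitrogen to make the step a release of energy.

Now a number needs a convention: energies are given in electronic energy at ωB97M-V/def2-TZVP//B3LYP-D3(BJ)/def2-SVP in the gas phase, unless something else is named, and a barrier is counted from the reactant at its lowest located minimum. For this saddle point the calculation gives a barrier in electronic energy above the reactant at its lowest located minimum at ωB97M-V/def2-TZVP//B3LYP-D3(BJ)/def2-SVP in the gas phase that comes to 30.3 kcal/mol. On the height of the climb, the blind forecast of 26.0 kcal/mol for the barrier in electronic energy above the reactant at its lowest located minimum at ωB97M-V/def2-TZVP//B3LYP-D3(BJ)/def2-SVP in the gas phase was 4.3 kcal/mol too low. Between the two sides the computed result is a -9.0 kcal/mol reaction energy in electronic energy between the separate, relaxed molecules of the two sides at ωB97M-V/def2-TZVP//B3LYP-D3(BJ)/def2-SVP in the gas phase. The blind forecast of -12.0 kcal/mol for the reaction energy in electronic energy between the separate, relaxed molecules of the two sides at ωB97M-V/def2-TZVP//B3LYP-D3(BJ)/def2-SVP in the gas phase was 3.0 kcal/mol too low.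

The starting point of the count is one thing that can be moved. Counting from the other starting point, one finds a barrier in electronic energy above the minimum at the reactant end of the path at ωB97M-V/def2-TZVP//B3LYP-D3(BJ)/def2-SVP in the gas phase that comes to 29.8 kcal/mol.

Next comes the level of theory: keeping the structures of the saddle point and of the minima on both sides as B3LYP-D3(BJ)/def2-SVP gave them, the barrier in electronic energy above the reactant at its lowest located minimum in the gas phase is 23.2 kcal/mol at B3LYP-D3(BJ)/def2-SVP, 22.2 kcal/mol at B3LYP-D3(BJ)/6-31G(d), 24.7 kcal/mol at PBE0-D3(BJ)/def2-SVP, 29.8 kcal/mol at ωB97X-D/6-311+G(d,p) and 30.3 kcal/mol at ωB97M-V/def2-TZVP. Taken one at a time against the geometry's own level, set against B3LYP-D3(BJ)/def2-SVP, B3LYP-D3(BJ)/6-31G(d)//B3LYP-D3(BJ)/def2-SVP moves the barrier, counted from the reactant at its lowest located minimum, by 1.0 kcal/mol, which counts as about the same, both in electronic energy in the gas phase. For the second functional, set against B3LYP-D3(BJ)/def2-SVP, PBE0-D3(BJ)/def2-SVP//B3LYP-D3(BJ)/def2-SVP raises the barrier, counted from the reactant at its lowest located minimum, by 1.6 kcal/mol, both in electronic energy in the gas phase. Then, set against B3LYP-D3(BJ)/def2-SVP, ωB97X-D/6-311+G(d,p)//B3LYP-D3(BJ)/def2-SVP raises the barrier, counted from the reactant at its lowest located minimum, by 6.6 kcal/mol, both in electronic energy in the gas phase.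

The medium is the remaining entry. For acetonitrile, going from the gas phase to a conductor-like polarizable continuum model of acetonitrile at B3LYP-D3(BJ)/def2-SVP, in electronic energy, lowers the barrier, counted from the reactant at its lowest located minimum, by 1.2 kcal/mol, and going from the gas phase to the SMD (solvation model based on density) continuum model of acetonitrile at B3LYP-D3(BJ)/def2-SVP, in electronic energy, lowers the barrier, counted from the reactant at its lowest located minimum, by 1.5 kcal/mol. For toluene, going from the gas phase to a conductor-like polarizable continuum model of toluene at B3LYP-D3(BJ)/def2-SVP, in electronic energy, moves the barrier, counted from the reactant at its lowest located minimum, by 0.6 kcal/mol, which counts as about the same, and going from the gas phase to the SMD (solvation model based on density) continuum model of toluene at B3LYP-D3(BJ)/def2-SVP, in electronic energy, lowers the barrier, counted from the reactant at its lowest located minimum, by 1.1 kcal/mol.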